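`[CH:9]([CH:7]=[C:6]=[NH:2])=[CH2:4]`

Study notes, one step, one small molecule. Look at C9 before anything else: it carries H9, it is doubly bonded to the methylene end C4, and it is singly bonded to C7. C7 carries one hydrogen and is doubly bonded to C6. C6 is in turn doubly bonded to N2, which bears its own hydrogen. So the chain runs from the methylene end through C9 and C7 to the cumulated carbon C6, with the imine nitrogen at the far end. That is four carbons and one nitrogen, with no ring and no formal charge. The step as drawn: `[CH:9]([CH:7]=[C:6]=[NH:2])=[CH2:4]>>[H]/[N:2]=[c:6]1/[cH:7][c:9]1[CH3:4]`.

The product on the right holds a three-membered ring. Its ring atoms are C6, C7 and C9. N2 stays on C6, outside the ring, and C9 now carries a methyl group made of C4, its two hydrogens and H9. C7 keeps its hydrogen, and N2 keeps its own.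

Bookkeeping from the drawing: C4-H9 forms, C9-C6 forms and C9-H9 breaks. So H9 goes over to the neighbouring carbon C4, and C9 closes onto C6 across C7. C9-C4 drops to a single bond, C7-C6 drops to a single bond, and C7-C9 rises to a double bond. N2-C6 is drawn double on both sides, so I give it no word of change.

Now what a forecaster expected from the structures alone. The forecaster reasoned that the hydrogen shift would be the demanding part. The forecaster thought the hydrogen would cross a carbon-carbon double bond from the internal carbon to the terminal one. It reasoned that this would leave a divalent carbon at C9 and that creating it would cost a great deal. Closure onto C6 should then be easy. The forecaster expected the hydrogen transfer to come first, with C4-H9 made before C9-C6 closed. The forecaster pictured one transition state carrying the hydrogen transfer, and it pictured the ring closing in a second stage from there. The forecaster reasoned that the new ring and the loss of conjugation would make the step uphill, and it concluded that the transition state would be late. The forecaster also guessed a value for the barrier.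

Now the calculation. By bond order is meant the Wiberg bond order in the IAO basis, by charge the IAO charge. What follows is electronic energy at B3LYP-D3(BJ)/def2-SVP in the gas phase wherever nothing else is named, with each barrier counted from the minimum at the reactant end of the path.

Three distances are the ones to watch: C4-H9, C9-C6 and C9-H9. I read them at two points of the path. At 3% of the stretch of the path in which the bonds change the electronic energy at B3LYP-D3(BJ)/def2-SVP in the gas phase is 37.9 kcal/mol above the minimum at the reactant end of the path, with C4-H9 at 2.01 Å (bond order 0.01), C9-C6 at 2.01 Å (0.16), C9-H9 at 1.10 Å (0.92).

What to look at next is the top of the profile. Where on the stretch does the transition state sit? The transition state lies at 64% of the stretch of the path in which the bonds change. Now the same three distances at that spot. At 64% of the stretch of the path in which the bonds change the electronic energy at B3LYP-D3(BJ)/def2-SVP in the gas phase is 94.1 kcal/mol above the minimum at the reactant end of the path, with C4-H9 at 1.58 Å (bond order 0.26), C9-C6 at 1.55 Å (0.79), C9-H9 at 1.18 Å (0.62). At 64% of that stretch the path is not yet at its end: the energy there lies 74.5 kcal/mol above the minimum at the product end of the path. The step carries a reaction energy in electronic energy between the minima at the two ends of the path at B3LYP-D3(BJ)/def2-SVP in the gas phase that comes to 19.6 kcal/mol.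

How high is that saddle point? The climb comes out as a 94.1 kcal/mol barrier in electronic energy above the minimum at the reactant end of the path at B3LYP-D3(BJ)/def2-SVP in the gas phase. Beside it stands a 96.4 kcal/mol barrier in electronic energy above the minimum at the reactant end of the path at ωB97M-V/def2-TZVP//B3LYP-D3(BJ)/def2-SVP in the gas phase. The blind forecast of 62.0 kcal/mol for the barrier in electronic energy above the minimum at the reactant end of the path at B3LYP-D3(BJ)/def2-SVP in the gas phase lies 32.1 kcal/mol under the calculated value.

On the place of the saddle point, the blind forecast that the transition state would be late does not hold: judged by how far the bond changes have come, the transition state is central.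

Then the bonds one at a time. At the transition state, C9-C6 is further along than C4-H9, and at the transition state, C9-H9 is less advanced than C9-C6. Where does each bond reach the midpoint of its change? C9-C6 reaches half of its change at 40% of the stretch of the path in which the bonds change, and C4-H9 reaches half of its change at 74% of that stretch. C9-H9 reaches half of its change at 71% of that stretch. Along the path C9-C6 changes before C9-H9.

As for the sequence of the two new bonds, the blind forecast that C4-H9 would change before C9-C6 along the path does not hold: along the path C4-H9 lags behind C9-C6. The forecast that the path would run in two stages does not hold: the path has a single stage.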